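In `CC[C:7](C)=[C:1]=O` the carbon C7 bears an ethyl group and a methyl group and is doubly bonded to C1, which in turn is doubly bonded to oxygen. The carbon C1 has no other neighbour. In `C1[CH:4]=[CH:8]1` the doubly bonded carbons C4 and C8 each carry one hydrogen, and a single methylene group bridges them into a three-membered ring.

The product `CC[C@@:7]1(C)[C:1](=O)[C@@H:4]2C[C@H:8]12` tells which bonds must change. C7-C8 forms and C1-C4 forms. C7-C1 drops to a single bond, and C4-C8 drops to a single bond as well. The carbon-oxygen double bond at C1 stays as drawn and becomes the carbonyl group of the new ring. The atoms C7, C1, C4 and C8 make up a four-membered ring in the product, fused along one edge to the three-membered ring that the second reactant brings with it. C7 ends with four different carbon substituents, and C4 and C8 become the two ring-fusion carbons.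

The stationary points of this step, the saddle point and the minima on both sides of it, were optimised at B3LYP-D3(BJ)/def2-SVP in the gas phase. Every other level enters as a single point on those structures. Two questions are open. How high is the barrier at the level of the optimisation? What do the other two levels make of the same step?

A convention is needed to begin with: barriers are counted from the separated molecules; unless something else is named they are given in electronic energy, in the gas phase, at B3LYP-D3(BJ)/def2-SVP. For the approach of the two reactants, the barrier in electronic energy above the separated molecules in the gas phase, always with the saddle point and the minima on both sides as optimised at B3LYP-D3(BJ)/def2-SVP, comes to 14.3 kcal/mol at B3LYP-D3(BJ)/def2-SVP, 19.3 kcal/mol at B3LYP/6-31G(d) and 12.0 kcal/mol at PBE0-D3(BJ)/def2-SVP.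

The reaction energies form a set of their own. The level of the optimisation gives a reaction energy in electronic energy between the separate, relaxed molecules of the two sides at B3LYP-D3(BJ)/def2-SVP in the gas phase that comes to -56.0 kcal/mol. The next level in the list yields a reaction energy in electronic energy between the separate, relaxed molecules of the two sides at B3LYP/6-31G(d)//B3LYP-D3(BJ)/def2-SVP in the gas phase that comes to -50.3 kcal/mol. The remaining level returns a reaction energy in electronic energy between the separate, relaxed molecules of the two sides at PBE0-D3(BJ)/def2-SVP//B3LYP-D3(BJ)/def2-SVP in the gas phase that comes to -65.3 kcal/mol.

The shifts against the level of the optimisation are taken in the same sequence of levels. In electronic energy in the gas phase, the change from B3LYP-D3(BJ)/def2-SVP to B3LYP/6-31G(d)//B3LYP-D3(BJ)/def2-SVP raises the barrier, counted from the separated molecules, by 5.0 kcal/mol. In electronic energy in the gas phase, the change from B3LYP-D3(BJ)/def2-SVP to PBE0-D3(BJ)/def2-SVP//B3LYP-D3(BJ)/def2-SVP lowers the barrier, counted from the separated molecules, by 2.3 kcal/mol.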